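`O=[C:9]=[CH:1]Cl.FC(F)[CH:3]=[O:5]>>O=[C:9]1[C@H:1](Cl)[C@@H:3](C(F)F)[O:5]1`

`O=[C:9]=[CH:1]Cl.FC(F)(F)c1cccc([CH:3]=[O:5])c1>>O=[C:9]1[C@H:1](Cl)[C@@H:3](c2cccc(C(F)(F)F)c2)[O:5]1`

Each of the two reactions drawn here, read from left to right, is a [2+2] cycloaddition of a ketene with a carbonyl compound to a beta-lactone.

Same in both the difluoromethyl member and the 3-(trifluoromethyl)phenyl member: the ketene is chloroketene, a chain of carbonyl oxygen, then C9, then C1, with C1 carrying one chlorine and one hydrogen. The other molecule is an aldehyde each time, with C3 as its carbonyl carbon, O5 as its carbonyl oxygen and one hydrogen on C3. Two bonds form, in each member the same two: C1-C3 and C9-O5. C1-C9 drops to a single bond, and C3-O5 drops to a single bond. Every atom of both molecules ends up in the product.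

The one thing that changes is the group on C3. In the difluoromethyl member it is a difluoromethyl group, a single carbon carrying two fluorines and one hydrogen. In the 3-(trifluoromethyl)phenyl member it is a benzene ring joined to C3 through one ring carbon, with a trifluoromethyl group at the meta position. Both groups sit directly on a reacting atom: C3 is one end of the new C1-C3 bond. The trifluoromethyl unit of the aryl group touches no reacting atom; ring atoms lie between it and C3.

Each product is a lactone with a ring of four atoms. That ring runs C9, C1, C3, O5 and back to C9, with the carbonyl oxygen still on C9, the chlorine on C1 and the varied group on C3.

Either member's barrier starts from the separated molecules; one set of geometries, from the gas phase, serves both media; two barriers that lie 1.0 kcal/mol or less apart count as too close to call; the numbers compared are electronic energies at B3LYP-D3(BJ)/def2-SVP.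

In the gas phase the barrier is 11.9 kcal/mol for the difluoromethyl member and 9.8 kcal/mol for the 3-(trifluoromethyl)phenyl member; the 3-(trifluoromethyl)phenyl member's is the lower by 2.1 kcal/mol.

In a conductor-like polarizable continuum model of toluene, the difluoromethyl member has a barrier of 12.3 kcal/mol and the 3-(trifluoromethyl)phenyl member one of 8.7 kcal/mol: the 3-(trifluoromethyl)phenyl member has the lower one, by 3.6 kcal/mol.

Between the gas phase and the conductor-like model of toluene the two barriers move by +0.4 kcal/mol (the difluoromethyl member) and -1.1 kcal/mol (the 3-(trifluoromethyl)phenyl member); the gap, the 3-(trifluoromethyl)phenyl member's barrier less the difluoromethyl member's, goes from -2.1 kcal/mol to -3.6 kcal/mol: a move of 1.5 kcal/mol.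

Taking the counted pairs of the class together, 458 pairs of 356 reactions, 0.5 kcal/mol is the median size of a barrier's move and 0.3 kcal/mol that of a gap's; eight of ten gaps move by 0.7 kcal/mol or less; counted over the 335 pairs whose gap is called in the gas phase: the same order in the conductor-like model of toluene in 318, the other order in none, too close to call in 17; this pair is one of those counted.

Turning to a further pair of the class, what the gap is in the gas phase serves as the estimate in the conductor-like model of toluene, and 0.7 kcal/mol is what eight of ten keep within; a barrier by itself moves by 0.5 kcal/mol in the median, more than a gap (0.3 kcal/mol) but less than twice as far; these numbers leave aside how near the continuum model comes to the truth.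

The gap of this pair moves by 1.5 kcal/mol, which lies beyond the 0.7 kcal/mol of eight in ten; the order of the two holds, with the 3-(trifluoromethyl)phenyl member the lower in the gas phase as in the conductor-like model of toluene.

How often such an estimate holds was counted on some computed cases of the class; for further cases it may hold less often.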